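The bonds to make and break, called by their atom labels, can be read off this reaction: `[H]/N=[CH:9]\[C:5](N)=[C:6](\C)[CH:2]=O>>C[C:6]#[C:5]N.[H]/N=[CH:9]\[CH:2]=O`. By its class are meant the steps of two public data sets, computed anew, that share its pattern of bonds formed, broken and changed in order between the same elements. One bond forms, C2-C9, and two bonds break, C5-C9 and C6-C2. The reactant `[H]/N=[CH:9]\[C:5](N)=[C:6](\C)[CH:2]=O` is a single open chain with no ring as drawn and no formal charge on any atom. Its backbone is four carbons in a row, C9, C5, C6 and C2, with a double bond between the two inner atoms, C5 and C6. C9 is an imine carbon: it bears one hydrogen and a double bond to a nitrogen that carries one hydrogen of its own. C2 is an aldehyde carbon: it bears one hydrogen and a double bond to oxygen. C5 carries an amino group beside C9, and C6 carries a methyl group beside C2, so neither inner carbon bears a hydrogen. Every carbon of the backbone has a job in the change: the two end carbons are the ones that end up bonded to each other, and the two inner carbons are the ones that give them up. At the saddle point the reacting atoms C5, C6, C2 and C9 form a ring of four atoms. The bonds to the amino group, the methyl group, the oxygen, the imine nitrogen and the hydrogens stay as drawn on both sides of the arrow. The products are `C[C:6]#[C:5]N`, where C5-C6 is now a triple bond with the amino group on C5 and the methyl group on C6, and `[H]/N=[CH:9]\[CH:2]=O`, where the new C2-C9 bond joins the imine carbon straight to the aldehyde carbon. On geometries from B3LYP-D3(BJ)/def2-SVP throughout: electronic energies in the gas phase, with barriers from the minimum at the reactant end of the path. At B3LYP/def2-SVP this step's barrier is 94.8 kcal/mol, at B3LYP-D3(BJ)/def2-SVP 95.4 kcal/mol: a move by +0.6 kcal/mol. Its class, 64 steps computed alike, has a median of -0.1 kcal/mol for that change, with eight of ten from -0.8 kcal/mol to +0.5 kcal/mol: this step lies over the upper end of that span. The class's median move, -0.1 kcal/mol, is small: what counts on a next step of this class computed alike is the allowance: the barrier at B3LYP/def2-SVP with the median added came within 0.7 kcal/mol of the barrier at B3LYP-D3(BJ)/def2-SVP in eight of ten or more of these steps. For this step too the sum came within the allowance: 94.7 kcal/mol, 0.7 kcal/mol from its barrier at B3LYP-D3(BJ)/def2-SVP; that allowance is the span's longer side: a step can lie beyond the nearer end of the span and within the allowance; without the median added the miss is 0.6 kcal/mol; this step is one of the 64 steps counted.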